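Let us begin with what the forecaster could see: the structures, the bonds that change, the level and the medium, and no number of the calculation. We put the same drawing on the board: `CC(=O)OCC[S:1]C.[CH3:8][Br:3]>>CC(=O)OCC[S@@+:1](C)[CH3:8].[Br-:3]`.

As drawn, from left to right, this step is a bimolecular alkylation of a sulfide by an alkyl halide to a sulfonium salt.

Partner A is `C[S:1]CCOC(C)=O`, which bears S1, and partner B is `[CH3:8][Br:3]`, which bears Br3 and C8.

Let us read the drawing slowly. In partner A, S1 carries a methyl group and a two-carbon chain that leads to the oxygen of the ester group. In partner B, C8 is the methyl carbon and carries Br3. Across the arrow, S1-C8 forms and C8-Br3 breaks, and the bromine leaves as an anion while the sulfur ends up with a positive charge.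

Now we follow the forecaster from those structures. The forecaster reasoned that S1 should attack C8 from the side opposite Br3. It reasoned that the soft lone pairs of a neutral sulfide should suit a methyl carbon with no substituents in the way. The forecaster expected the ester group to lie too remote from S1 to do more than slightly weaken the attack. It thought that a neutral pair giving a cation and an anion should lean strongly on the medium. The forecaster guessed a figure for the barrier above the complex of the two partners from these considerations. For the transition state the forecaster expected C8-Br3 to be stretched well past its length in partner B and S1-C8 to be still clearly longer than in the sulfonium product. It reasoned that the cost of separating charge should push the transition state toward the products, and that the strong nucleophile should hold it back. The forecaster concluded that the transition state would be central.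

We turn to the calculation, and we fix our terms on the board before any energy goes up. Energies are given in electronic energy at ωB97M-V/def2-TZVP//B3LYP-D3(BJ)/ma-def2-SVP (with p functions on hydrogen) in a conductor-like polarizable continuum model of acetonitrile, unless something else is named, and a barrier is counted from the complex of the two partners; the geometries were optimised in that medium too.

We take the two ends of the path to begin with, and the calculation finds a reaction energy in electronic energy between the minima at the two ends of the path at ωB97M-V/def2-TZVP//B3LYP-D3(BJ)/ma-def2-SVP (with p functions on hydrogen) in a conductor-like polarizable continuum model of acetonitrile that comes to -11.4 kcal/mol. The path runs in one stage.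

What does each partner pay at the saddle point? The electronic distortion energy of partner A at B3LYP-D3(BJ)/ma-def2-SVP (with p functions on hydrogen) in a conductor-like polarizable continuum model of acetonitrile, 1.5 kcal/mol, is smaller than that of partner B, 20.9 kcal/mol. We write the whole balance under it. The 1.5 kcal/mol of electronic energy to distort partner A, the 20.9 kcal/mol of electronic energy to distort partner B and the electronic interaction energy of -12.3 kcal/mol between them add up to the barrier of 10.1 kcal/mol in electronic energy above the separated molecules at B3LYP-D3(BJ)/ma-def2-SVP (with p functions on hydrogen) in a conductor-like polarizable continuum model of acetonitrile.

For the climb from the complex, the calculation arrives at a barrier of 18.1 kcal/mol in electronic energy above the complex of the two partners at ωB97M-V/def2-TZVP//B3LYP-D3(BJ)/ma-def2-SVP (with p functions on hydrogen) in a conductor-like polarizable continuum model of acetonitrile. The blind forecast of 22.0 kcal/mol for the barrier in electronic energy above the complex of the two partners at ωB97M-V/def2-TZVP//B3LYP-D3(BJ)/ma-def2-SVP (with p functions on hydrogen) in a conductor-like polarizable continuum model of acetonitrile was 3.9 kcal/mol too high.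

Now the geometry, beginning with the bond that breaks. The optimised structures have C8-Br3 measuring 1.97 Å at the reactant end of the path and C8-Br3 measuring 2.45 Å at the transition state. The forecast of 2.45 Å for C8-Br3 was exactly right, which counts as a hit.

We move to the sulfur side of the methyl carbon, and there we read S1-C8 measuring 1.81 Å at the product end of the path and S1-C8 measuring 2.44 Å at the transition state. The forecast of 2.35 Å for S1-C8 was 0.09 Å too short, which counts as a hit.

Two more quantities need defining before we go on. By bond order is meant the Wiberg bond order in the IAO basis, by charge the IAO charge, at B3LYP-D3(BJ)/ma-def2-SVP (with p functions on hydrogen).

We compare each atom with itself along the path. For the sulfur the calculation has a charge of 0.03 e on S1 at the reactant end of the path and a charge of 0.28 e on S1 at the transition state. The methyl carbon shows a charge of -0.40 e on C8 at the reactant end of the path and a charge of -0.31 e on C8 at the transition state. The bromine carries a charge of -0.12 e on Br3 at the reactant end of the path and a charge of -0.59 e on Br3 at the transition state.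

That leaves the question of where the saddle point stands between the two ends. The computed structure has a bond order of 0.41 for S1-C8 and a bond order of 0.50 for C8-Br3. S1-C8 has made 41% of its change in bond order, and C8-Br3 has made 50% of its change in bond order. The two forming and breaking bonds have made 45% of their change in bond order on average. The blind forecast that the transition state would be central holds: the saddle point is central.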